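Start with the groups in the drawing: `COC[C@@H:6]([CH:4]=[CH2:5])[N+:9](C)(C)[O-:8]>>COC/[CH:6]=[CH:4]\[CH2:5][O:8][N:9](C)C`. As drawn, from left to right, this step is a [2,3]-Meisenheimer rearrangement of an allylic amine oxide. In the amine oxide on the left, C6 is a stereocentre carrying one hydrogen, a methoxymethyl group, the vinyl group and the nitrogen N9. The oxygen of the methoxymethyl group is separated from C6 by one methylene carbon. In the vinyl group, C4 stands next to C6 and bears one hydrogen, and C5 is the terminal methylene carbon. N9 bears two methyl groups and O8, and the drawing gives N9 a positive and O8 a negative formal charge. Read along the chain from O8 through N9, C6 and C4 to C5: its two ends, O8 and C5, are the atoms that become bonded. C5-O8 forms as a new bond, and C6-N9 breaks. C4-C6 rises to a double bond, and C5-C4 drops to a single bond. The product `COC/[CH:6]=[CH:4]\[CH2:5][O:8][N:9](C)C` carries no formal charges. In it, O8 links C5 to N9, C5 is a methylene carbon bearing O8, and C6 and C4 each bear one hydrogen on a double bond drawn Z, with the methoxymethyl group on C6. Both barriers count from the reactant at its lowest located minimum, at B3LYP-D3(BJ)/def2-SVP, with geometries and harmonic frequencies of that level, as an ideal gas at 298.15 K and 1 atm; in this class one molecule passes through the saddle point. To reach a free energy of activation the electronic barrier is corrected for zero-point energy, for thermal enthalpy and, through minus the temperature times its change, for entropy. In electronic energy the barrier is 14.7 kcal/mol, in free energy 13.2 kcal/mol: this step's correction comes to -1.5 kcal/mol. The corrections of 91 counted steps of the class have a median of -1.2 kcal/mol; four fifths lie from -2.1 kcal/mol to -0.3 kcal/mol; the step told here lies inside that range. To estimate a further step of this class, take 1.2 kcal/mol off its electronic barrier and expect to be within 0.9 kcal/mol, as for at least four in five counted steps. Here: 14.7 kcal/mol less 1.2 kcal/mol leaves 13.5 kcal/mol, against 13.2 kcal/mol computed: 0.3 kcal/mol apart, inside the margin. On the same geometries the more reliable ωB97M-V/def2-TZVP gives this step an electronic barrier of 25.1 kcal/mol.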